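`C[C:2]1=[CH:6][CH2:8][N:3]=[N:7]1`

One change between the two: C6 carries a hydrogen in `C[C:2]1=[CH:6][CH2:8][N:3]=[N:7]1` and an amino group in `C[C:2]1=[C:6](N)[CH2:8][N:3]=[N:7]1`. Everything else is the same five-membered ring with a methyl group on C2.

What happens as drawn, using the hydrogen member: `C[C:2]1=[CH:6][CH2:8][N:3]=[N:7]1>>C[C:2](=[N+:7]=[N-:3])[CH:6]=[CH2:8]`. The ring opens. C8-N3 breaks, and that is the only bond cut. C8-C6 and C2-N7 rise to double bonds, and the bond between C2 and C6 drops to a single bond. The product is an open chain, with a formal plus on N7 and a formal minus on N3. At the saddle point the reacting atoms form a ring of five atoms.

Where does the varied group sit? C6 itself keeps all its neighbours, but it is bonded directly to C8, the carbon end of the breaking bond, and both of its ring bonds change order. N3, the other end of the breaking bond, sits across the ring from C6.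

Questions to keep open. What does the amino group do to the barrier? Does it move the end point of the step? Which end of C8-N3 feels it at the transition state, C8 or N3?

Conventions for the energies: the level is ωB97M-V/def2-TZVP//B3LYP-D3(BJ)/def2-SVP in the gas phase and the energies are given in electronic energy, unless something else is named; a barrier is counted from the minimum at the reactant end of the path. For the barrier, the calculation finds that from the hydrogen member to the amino member the barrier in electronic energy above the minimum at the reactant end of the path at ωB97M-V/def2-TZVP//B3LYP-D3(BJ)/def2-SVP in the gas phase goes down by 2.1 kcal/mol, from 41.1 kcal/mol to 39.0 kcal/mol.

Where the step ends comes next: the reaction energy in electronic energy between the minima at the two ends of the path at ωB97M-V/def2-TZVP//B3LYP-D3(BJ)/def2-SVP in the gas phase for the hydrogen member, 17.4 kcal/mol, and that for the amino member, 17.3 kcal/mol, are about the same. On the position of the saddle point along the path, the transition state is late in both members.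

Now the two ends of the breaking bond. For the charges, bond orders are Wiberg bond orders in the IAO basis and charges are IAO charges, at B3LYP-D3(BJ)/def2-SVP. The amino group stands next to C8. On that atom, the charge on C8 at the transition state of the hydrogen member, -0.34 e, is more positive than that at the transition state of the amino member, -0.42 e. Then the nitrogen end, away from the amino group: the charge on N3 at the transition state of the hydrogen member, -0.10 e, and that at the transition state of the amino member, -0.11 e, are about the same.

For later reference, the geometry's own level gives a barrier for the hydrogen member of 33.5 kcal/mol in electronic energy above the minimum at the reactant end of the path at B3LYP-D3(BJ)/def2-SVP in the gas phase. The other ring has a barrier for the amino member of 31.9 kcal/mol in electronic energy above the minimum at the reactant end of the path at B3LYP-D3(BJ)/def2-SVP in the gas phase.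

Does the charge on C8 at the transition state go along with the barrier in this pair?

In this pair the lower barrier in electronic energy above the minimum at the reactant end of the path at ωB97M-V/def2-TZVP//B3LYP-D3(BJ)/def2-SVP in the gas phase goes with the more negative charge on C8 at the transition state.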